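`CC(C)(C)[CH:4]=[C:8]=O.FC=[C:3]=[O:6]`

Groups at the reacting atoms, straight off the drawing: a tert-butyl group and a hydrogen on C4, and a fluorine and a hydrogen on the carbon next to C3, in `CC(C)(C)[CH:4]=[C:8]=O.FC=[C:3]=[O:6]>>CC(C)(C)[C@H:4]1[C:8](=O)[O:6]/[C:3]1=C/F`.

The step drawn here, read from left to right, is a [2+2] cycloaddition of two ketenes to a 4-alkylidene beta-lactone (the diketene type).

One molecule is tert-butylketene. C4 is its substituted end, double-bonded to C8, the central ketene carbon, and C8 is double-bonded in turn to an oxygen that carries no label. The other molecule is fluoroketene. Its central ketene carbon is C3, double-bonded on one side to O6 and on the other to the carbon that holds the fluorine. Neither molecule has a ring, and neither has a formal charge as drawn.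

Four bonds change in this step. C4-C3 forms, joining the substituted end of tert-butylketene to the central carbon of fluoroketene. C8-O6 forms, joining the central carbon of tert-butylketene to the oxygen of fluoroketene. C4-C8 drops to a single bond. C3-O6 drops to a single bond. Nothing breaks as drawn: C4 stays joined to C8, and C3 stays joined to O6. The unlabelled carbonyl oxygen stays double-bonded to its carbon, and the double bond from the central carbon of fluoroketene to the fluorine-bearing carbon also stays in place.

The product has a four-membered ring, and that ring is what is new in it. The ring holds three carbons and one oxygen. C4 now bears the tert-butyl group and its hydrogen as a stereocentre, C8 is the carbonyl carbon of a ring ester with O6 as the ring oxygen, and C3 bears the exocyclic double bond to the fluorine-bearing carbon, with its geometry specified in the drawing.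

B3LYP-D3(BJ)/def2-SVP for energies, geometries and harmonic frequencies alike, ideal gases at 298.15 K and 1 atm each; in this class two molecules meet at the saddle point, and barriers count from the separated molecules.

Added here are the changes in zero-point energy and thermal enthalpy and the entropy term, which is minus the temperature times the change in entropy.

In electronic energy 6.3 kcal/mol, in free energy 21.5 kcal/mol: this reaction's correction comes to +15.2 kcal/mol.

Two molecules become one unit at the saddle point, so free motion turns into vibration: the entropy term alone comes to +14.2 kcal/mol.

272 reactions counted for the class: a median correction of +14.0 kcal/mol, four in five between +13.1 kcal/mol and +14.9 kcal/mol; here it lies over that range.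

A margin of 0.9 kcal/mol around the electronic barrier plus 14.0 kcal/mol took in at least four in five of these reactions: keep it for a further reaction.

6.3 kcal/mol plus 14.0 kcal/mol makes 20.3 kcal/mol; computed: 21.5 kcal/mol; the gap, 1.2 kcal/mol, lies outside the margin.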